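We begin with what stands on the board: `COc1cc(-c2nnc([S@@:1]([CH2:9][CH:8]=[CH2:5])=[O:4])n2N2C(=O)c3ccccc3C2=O)cc(OC)c1OC>>COc1c(c(OC)cc(c1)-c1nnc(n1N1C(c2c(cccc2)C1=O)=O)[S:1][O:4][CH2:5][CH:8]=[CH2:9])OC`.

The forecaster pictured a concerted shift in which O4 attacks the terminal alkene carbon C5 as C9-S1 breaks. The reaction is a [2,3]-sigmatropic shift of an allyl sulfoxide.

Let us read the drawing slowly. In the reactant S1 carries O4, the allyl chain through C9, and a triazole ring. That ring bears a trimethoxyphenyl group on one carbon and a phthalimide group on a ring nitrogen. The allyl chain runs C9, C8, C5, with its double bond between C8 and C5. In the product O4 is bonded to C5, S1 is singly bonded to O4, and the double bond lies between C8 and C9. So C5-O4 forms, C9-S1 breaks, S1-O4 becomes a single bond, C8-C9 becomes double and C5-C8 falls to a single bond.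

The forecaster reasoned that the electron-poor triazole ring should stabilise the developing sulfenate sulfur. It reasoned that this ring should weaken the bond from sulfur to C9. So the forecaster expected a barrier a bit lower than for simple alkyl sulfoxides. It expected such rearrangements to proceed readily. The forecaster expected both partial bonds at the saddle point to be long. It reasoned that the bond from C9 to S1 should be long because of sulfur's large radius. The forecaster expected the bond from C5 to O4 to be well short of complete.

Let us turn to the calculation. The neural network potential OrbMol v2 supplied both energies and geometries. The scale is gas-phase electronic energy, from the starting minimum.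

What is the barrier? The computation shows a 23.6 kcal/mol barrier. The blind forecast of 20.5 kcal/mol for the barrier proved 3.1 kcal/mol too low. For the step as a whole we write down a reaction energy that comes to -1.6 kcal/mol between the path's two minima. The barrier comes from one starting conformer.

Now we look at the saddle point itself. Bond orders are Wiberg's, taken from GFN2-xTB. On the two bonds marked as forming and breaking we read a C5-O4 bond order of 0.32 at the transition state and a C9-S1 bond order of 0.36. The same structure has an S1-O4 bond order of 1.59, a C8-C9 bond order of 1.49 and a C5-C8 bond order of 1.46.

Next come the distances. The carbon-oxygen bond appears with C5-O4 at 1.45 Å at the path's product end, against C5-O4 measuring 2.03 Å in the transition structure. The forecast of 2.10 Å for C5-O4 lay 0.07 Å too long. On the sulfur side we have a C9-S1 length of 1.83 Å at the path's reactant end, against C9-S1 measuring 2.42 Å in the transition state. The guess of 2.40 Å for C9-S1 came out 0.02 Å too short. The potential stands in for ωB97M-V with def2-TZVPD. To agree with DFT on like steps, the energy of the saddle point was lowered by three tenths of a kcal/mol. The gas-phase reaction energy does not settle the direction: in solution an allylic sulfoxide is usually more stable than its sulfenate, though less so with an electron-poor ring on sulfur.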